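`c1(F)ccccc1-n1c([nH]c2cc(C)c[n:5]c12)=O.[CH3:9][Cl:3]`

Which number is the barrier of this step, when one saddle point can be quoted in several ways?

Begin with the two bonds N5-C9 and C9-Cl3 in `c1(F)ccccc1-n1c([nH]c2cc(C)c[n:5]c12)=O.[CH3:9][Cl:3]>>n1(c2c(cc(c[n+:5]2[CH3:9])C)[nH]c1=O)-c1c(cccc1)F.[Cl-:3]`. N5-C9 forms and C9-Cl3 breaks. In the substrate, N5 is bonded to two ring carbons and carries no hydrogen; in the chloromethane, C9 bears three hydrogens and Cl3. In the product, N5 carries a formal positive charge and Cl3 stands alone as chloride. The drawing shows a halide displacement at carbon by the ring nitrogen of a pyridine-type heteroarene.

How high is the saddle point between these two sides? In which kind of energy, and counted from where?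

Take one convention to begin with: energies are gas-phase electronic energy, counted from the isolated molecules, where nothing else is named. A neural network potential named OrbMol v2 supplied both energies and geometries. On that footing the calculation places the step at a barrier of 32.1 kcal/mol above the separated molecules, in electronic energy. The path began from one starting conformer.

Now the kind of energy. Treating low modes after Grimme means taking each vibration's entropy between that of a harmonic oscillator and that of a free rotor, closer to the rotor the softer the vibration, while zero-point energy and enthalpy stay harmonic. What does the change of kind do here? The barrier from the isolated molecules climbs by 12.3 kcal/mol when free energy (low modes after Grimme, at 298 K and 1 atm) replaces electronic energy. The step then stands at a barrier of 44.4 kcal/mol above the isolated molecules, in free energy.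

From where is the barrier counted? Two partners offer two zeros, and the separate molecules are one of them. Counting from the complex of both partners instead of the separate molecules puts 5.2 kcal/mol on the electronic barrier. The saddle point is the same one, now at a barrier of 37.3 kcal/mol above the complex of the two partners, in electronic energy. In free energy, this second zero gives a barrier of 39.0 kcal/mol above the complex of both partners, in free energy. The potential was fitted to ωB97M-V in def2-TZVPD.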